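Start with the groups on and next to the reacting atoms, as drawn: `O=c1o[cH:7][c:3](-c2ccccc2)[cH:2][cH:9]1.FC(F)(F)[C:4]#[CH:6]>>O=C1O[C@@H:7]2[C:3](c3ccccc3)=[CH:2][C@H:9]1[CH:6]=[C:4]2C(F)(F)F`. The pyrone is `O=c1o[cH:7][c:3](-c2ccccc2)[cH:2][cH:9]1`, a six-membered ring of five carbons and one oxygen, with a carbonyl group on the ring carbon that stands between the ring oxygen and C9. Its phenyl group sits on C3. C7 carries one hydrogen and is bonded to the ring oxygen. C9 carries one hydrogen and is bonded to the carbonyl carbon. C2, between C3 and C9, carries one hydrogen. The alkyne is `FC(F)(F)[C:4]#[CH:6]`: C4 bears the trifluoromethyl group, and C6 is the terminal carbon with its one hydrogen.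

The step drawn here, read from left to right, is a Diels-Alder reaction of a 2-pyrone with an alkyne.

Two bonds form, C9-C6 and C7-C4. The alkyne carbon with the hydrogen goes to the pyrone carbon beside the carbonyl carbon, and the alkyne carbon with the trifluoromethyl group goes to the pyrone carbon beside the ring oxygen. No bond breaks in this step. Written with localised bonds, the pyrone has double bonds at C3-C7 and C9-C2 and a single bond at C2-C3. The product is `O=C1O[C@@H:7]2[C:3](c3ccccc3)=[CH:2][C@H:9]1[CH:6]=[C:4]2C(F)(F)F`. There, C3-C7 drops to a single bond, C9-C2 drops to a single bond, and C2-C3 rises to a double bond. C6-C4, a triple bond in the alkyne, is a double bond in the product.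

Now read the product atom by atom. C7 is bonded to the ring oxygen, C3 and C4, and it keeps its hydrogen. C9 is bonded to the carbonyl carbon, C2 and C6, and it keeps its hydrogen as well. The carbons C7, C3, C2, C9, C6 and C4 make a six-membered carbon ring, and the ester link spans C7 and C9, so the product is bicyclic. The phenyl group stays on C3, at one end of the double bond C2-C3. The trifluoromethyl group stays on C4, at one end of the double bond C6-C4, and C4 is bonded to C7.

At B3LYP-D3(BJ)/def2-SVP in the gas phase: electronic energies, counted from the complex of the two partners; a bond's progress is the share made of its change in Wiberg bond order between the path's two ends. The barrier comes to 21.6 kcal/mol, the reaction energy to -37.8 kcal/mol. The saddle point in numbers: C9-C6 2.31 Å (bond order 0.29) and C7-C4 2.19 Å (bond order 0.33). The 157 steps of its class, computed alike, have a median of 33% for how far the two forming bonds have come at the saddle point, and eight of ten lie between 31% and 35%; here it is 32% on the mean: this step lies at the lower edge of that span, within a point of its end. Halved at the median of their reaction energies, -31.9 kcal/mol, these steps show a median of 32% at the saddle points of the more downhill half and of 34% in the other half: in this class the bonds have come less far at the saddle points of the more downhill steps; this step is of the more downhill half. Beside two other classes computed alike, from the most downhill on, each with its median reaction energy and the median of how far the bonds have come at its saddle points: a transfer of two hydrogens from a dihydroarene to an alkene, drawn as one step, 33 steps: -39.0 kcal/mol, 40%; this step's class, 157 steps: -31.9 kcal/mol, 33%; an uncatalysed transfer of two hydrogens from an alcohol to an imine, 76 steps: +3.8 kcal/mol, 52%. A next step of this step's class has 2 points to allow for around the class's median: eight of ten or more of its steps keep within that; less far the more downhill that next step is.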